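The forecaster thought first of a saturated ring that would have to fall into two parts. The reactant is `C[CH:7]1C[CH:2](O)[CH:5](O)[NH:9][O:1]1`, a six-membered ring in which N9 and O1 are neighbours. C5 bears a hydroxyl group and is bonded to N9; C2 bears a hydroxyl group as well; C7 bears a methyl group and is bonded to O1.

Which bonds change? C7-O1 breaks and C5-C2 breaks, while C2-C7 forms. The products are `[H]/[O+]=[CH:5]/[NH:9][O-:1]`, drawn with a positive and a negative formal charge, and `C[C@@H:7]1C[C@H:2]1O`, a three-membered carbon ring with a hydroxyl group and a methyl group.

How high did the forecaster expect the barrier to be? The forecaster reasoned that O1 would be a poor leaving group and that nothing around the molecule would steady separated charges. It reasoned that two single bonds of a saturated frame would have to give while a small ring closes. A very high barrier was therefore expected.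

What should the transition state look like? The forecaster reasoned that the products would lie high in energy, so the transition state should be late.

How long should C5-C2 be there? The forecaster argued that C5 would be well supported as a cationic centre by its hydroxyl group and by N9. It expected this bond to be largely broken, so a long distance was guessed.

And C2-C7? The forecaster thought that C2 would have to come close to C7 for O1 to leave. It also thought that the ring closure should be less complete than the bond breaking. Its guess was a distance that should be neither the reactant's nor the product's.

The saddle point and the energies are the RGD1 data set's: electronic energies at B3LYP-D3/TZVP in the gas phase, each side as the set optimised it, each molecule on its own. The set assigned the saddle point to this reaction with a trained classifier and reports no path followed from it at a DFT level. Bond orders (Wiberg, IAO basis) and IAO charges are ours, at B3LYP-D3(BJ)/def2-SVP on the set's geometries.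

What does the saddle point look like? The reacting atoms form a ring of five atoms there. The optimised structure has C2-C7 at 2.07 Å at the transition state. For this new carbon-carbon contact, the forecast of 1.95 Å for C2-C7 was 0.12 Å too short, which counts as a hit.

What of the carbon-carbon bond that breaks? The same structure shows C5-C2 at 2.14 Å. The forecast of 2.40 Å for C5-C2 was 0.26 Å too long.

The third distance belongs to the carbon-oxygen bond, and the geometry has C7-O1 at 2.48 Å. Its computed bond order can be set beside that of the other breaking bond: the bond order of C7-O1 at the transition state, 0.25, is smaller than that of C5-C2, 0.43. The bond from C5 to nitrogen is drawn single on both sides, and the analysis assigns a bond order of 1.26 for C5-N9 at the transition state.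

How far has each bond come? Bond by bond: C2-C7 stands at 46% of its change in bond order, and C5-C2 stands at 55% of its change in bond order. For the bond to oxygen, C7-O1 stands at 73% of its change in bond order. At the transition state, C2-C7 is less advanced than C7-O1, and at the transition state, C7-O1 is further along than C5-C2. Over all three, on average the three forming and breaking bonds stand at 58% of their change in bond order at the transition state. As to the character of the saddle point, the blind forecast that the transition state would be late does not hold: this is a central transition state.

Where do the products lie? The two fragments come with a 43.5 kcal/mol reaction energy. The back reaction has a 46.2 kcal/mol reverse barrier above the separate products.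

How high is the climb in the forward direction? The calculation gives a barrier of 89.8 kcal/mol above the reactant. On this energy, the blind forecast of 92.0 kcal/mol for the barrier was 2.2 kcal/mol too high.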